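The forecaster could see the two drawn structures, the list of bonds that change, and the method; it could see no energy, no length and no bond order. The reactant `[H]/N=C1/C[NH:6][C:9](=O)[N:8]=[C:3]1C` is a six-membered ring. In it N6 carries one hydrogen and is bonded to the carbonyl carbon C9, C9 is bonded to N8, and N8 is doubly bonded to C3, the ring carbon that bears the methyl group. In the product `[H]/N=C1/C[NH:6][C:3]1(C)[N:8]=[C:9]=O` the ring has four members. N6 is bonded to C3, and N8 stands outside the ring as the nitrogen of an isocyanate group attached to C3. With labels the step reads `[H]/N=C1/C[NH:6][C:9](=O)[N:8]=[C:3]1C>>[H]/N=C1/C[NH:6][C:3]1(C)[N:8]=[C:9]=O`. Two bonds are redrawn at N6: N6-C3 forms and N6-C9 breaks. In the drawn structures C3-N8 drops to a single bond and C9-N8 rises to a double bond. The four reacting atoms N6, C3, N8 and C9 make up a ring of four atoms at the transition state.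

From these structures the forecaster reasoned that the step is a shift of the nitrogen N6 from one end of a three-atom unit to the other. The forecaster pictured the lone pair of N6 pushing into the double bond at C3 while the link to the carbonyl carbon lengthened. It reasoned that a four-centre arrangement of this kind should give poor orbital overlap. It thought that the contraction to the small ring should add a further cost, so the climb was expected to be a hard one. The methyl group and the neighbouring imine were expected to help somewhat, but the forecaster thought that neither would change the outcome. On the geometry, the forecaster argued that a step which costs energy and ends in a small ring should have a saddle point that looks like the product. The new bond to C3 was therefore expected to be close to its final length, and the old bond to C9 was expected to be clearly stretched.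

The geometry comes before the energy. At the ends of the path the calculation gives the two reference lengths, N6-C9 measuring 1.37 Å at the reactant end of the path and N6-C3 measuring 1.48 Å at the product end of the path. For the forming bond at the saddle point the calculation gives N6-C3 measuring 1.86 Å at the transition state; the forecast of 1.70 Å for N6-C3 was 0.16 Å too short. For the breaking bond it gives N6-C9 measuring 1.58 Å; the forecast of 1.95 Å for N6-C9 was 0.37 Å too long.

How far each bond has changed is a question for the bond orders, and here the bond orders are of Wiberg's kind, in the IAO basis and the charges are IAO charges, at B3LYP-D3(BJ)/def2-SVP. The calculation finds N6-C3 with a bond order of 0.54 at the transition state and N6-C9 with a bond order of 0.76. The two bonds to N8 stand between single and double, with C3-N8 with a bond order of 1.20 and C9-N8 with a bond order of 1.36. As shares of the whole change, N6-C3 has covered 54% of the way to its product bond order, and N6-C9 has covered 36% of the way to its product bond order. According to the calculation, on average the two forming and breaking bonds stand at 45% of their change in bond order, and the path runs in one stage. On the position of the saddle point along the path: the blind forecast that the transition state would be late does not hold: the saddle point is central.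

The height of the saddle point remains. For the energies, barriers are counted from the minimum at the reactant end of the path; unless something else is named they are given in electronic energy, in the gas phase, at M06-2X/def2-TZVP//B3LYP-D3(BJ)/def2-SVP. Between reactant and product the calculation gives a reaction energy of 20.3 kcal/mol in electronic energy between the minima at the two ends of the path at M06-2X/def2-TZVP//B3LYP-D3(BJ)/def2-SVP in the gas phase. For the climb itself it gives a barrier of 56.0 kcal/mol in electronic energy above the minimum at the reactant end of the path at M06-2X/def2-TZVP//B3LYP-D3(BJ)/def2-SVP in the gas phase. On the barrier: the blind forecast of 40.0 kcal/mol for the barrier in electronic energy above the minimum at the reactant end of the path at M06-2X/def2-TZVP//B3LYP-D3(BJ)/def2-SVP in the gas phase was 16.0 kcal/mol too low.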